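`Nc1[s:3][c:9]([c:1]([CH2:2]C(C)(C)C)c1C(c1ccc(cc1)Cl)=O)-[c:7]1[cH:8]cc(F)c[c:5]1[F:4]`

You are looking at a thiophene ring joined by the single bond C9-C7 to a phenyl ring bearing fluorine atoms, while a carbonyl group links the thiophene to a chlorophenyl ring. The thiophene also carries an amino group and a neopentyl group. `Nc1[s:3][c:9]([c:1]([CH2:2]C(C)(C)C)c1C(c1ccc(cc1)Cl)=O)-[c:7]1[cH:8]cc(F)c[c:5]1[F:4]` You read the moving part off the drawing as C9-C7. What happens there? What happens here is a rotation about the bond that joins two aromatic rings, by way of the flat form. Who stands beside that bond? Next to the axis, C1 bears a methylene carbon, S3 is bare, C5 bears a fluorine and C8 bears a hydrogen. In the flat form C1 lines up with C8, and S3 with C5. Where do the numbers come from? The geometries and energies come from OrbMol v2, which is a neural network potential.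

A forecaster studied the drawing and reasoned from its contacts alone. The forecaster judged that the crossing would push H8 against the methylene of the neopentyl group and set F4 beside the sulfur, the easier of the two flat arrangements, since the fluorine avoided the alkyl group. The tert-butyl group was pictured roughly perpendicular to the thiophene plane, away from the aroyl neighbour, with the methylene hydrogens straddling that plane, which was taken to soften the contact without removing it; the straddling was a mistake, since a perpendicular tert-butyl group leaves both hydrogens on the opposite face of the ring. The outward splay of substituents on the thiophene ring made this contact seem milder than in an ortho-methyl biphenyl, and the fluorine-sulfur approach seemed tolerable. Conjugation between the electron-rich aminothiophene and the aryl ring promised some relief in the flat form, and the bond could stretch and the angles open as well. The forecaster therefore settled on a clearly twisted minimum and a modest barrier, with bending of the neopentyl group absorbing part of the strain.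

How far does the ring turn? The twist of one ring against the other moves from about 55° through 3° at the saddle point to about 60°. The forecast of 55° for the twist at the start met the computed value. The torsion C1-C9-C7-C5 measures 177° in the transition structure. What tightens at the crossing? Where C1 passes C8, H2···H8 closes to 1.72 Å at the transition state, and where S3 passes C5, S3···F4 closes to 2.59 Å in the transition state. What about the frame around the axis? C9-C7 passes from 1.47 Å through 1.48 Å at the saddle point to 1.47 Å. At the saddle point the angle S3-C9-C7 comes to 118°; it is 118° in the first minimum and 119° in the second minimum.

What does the passage cost? Numbers mean gas-phase electronic energy, counted from the starting form. The turn goes through a saddle point 8.8 kcal/mol above the start. The path was followed from a single initial conformer. The end minus the start comes to 0.4 kcal/mol, and the two count as level. What stands behind these energies? The potential was trained to match ωB97M-V/def2-TZVPD. The guess for the barrier, 4.0 kcal/mol, turned out 4.8 kcal/mol too low. The passage with C1 facing C5 was not computed.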